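What do people actually mean when they quote "the barrier" of this step?

Take the reaction as drawn, `CCC(C)(C)[C:8]#[CH:6].C[B:4](Cl)[Cl:5]>>CCC(C)(C)/[C:8](=[CH:6]/[Cl:5])[B:4](C)Cl`. Read off the labels: C8-B4 forms, C6-Cl5 forms and B4-Cl5 breaks. Cl5 leaves boron for C6, the end carbon of the alkyne, while B4 attaches to C8, the alkyne carbon next to the carbon with the two methyl groups and the ethyl group. B4 keeps its methyl group and its other chlorine. As drawn, from left to right, this step is a haloboration of an alkyne, boron and the halogen adding to one side over four centres.

One saddle point connects these structures, and yet you will meet several numbers for its height, all of them correct. So let us ask three things. From which point is the climb counted? What happens to the number when the level of theory changes over the same geometries? And what does a surrounding solvent do to it?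

To speak of any height at all, we need a convention: unless something else is named, barriers are counted from the separated molecules and given in electronic energy, in the gas phase, at ωB97M-V/def2-TZVP//B3LYP-D3(BJ)/def2-SVP. Counted in this way, the step has a barrier of 19.1 kcal/mol in electronic energy above the separated molecules at ωB97M-V/def2-TZVP//B3LYP-D3(BJ)/def2-SVP in the gas phase.

The same saddle point also stands at a barrier of 23.7 kcal/mol in electronic energy above the complex of the two partners at ωB97M-V/def2-TZVP//B3LYP-D3(BJ)/def2-SVP in the gas phase. How far apart do the two zeros lie? Counted from the complex of the two partners the barrier in electronic energy at B3LYP-D3(BJ)/def2-SVP in the gas phase is 6.6 kcal/mol higher than counted from the separated molecules. The depth of the complex is no sharp number here: in a double-zeta basis close partners borrow each other's basis functions, and that lowers both the complex and the transition state by a few kcal/mol against the separated molecules.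

Now hold the structures still and change only the method of calculation. One set of structures, the saddle point and the minima on both sides as optimised at B3LYP-D3(BJ)/def2-SVP, gives a barrier in electronic energy above the separated molecules in the gas phase of 15.2 kcal/mol at B3LYP-D3(BJ)/def2-SVP, 24.7 kcal/mol at B3LYP/6-31G(d), 21.2 kcal/mol at M06-2X/def2-TZVP and 19.1 kcal/mol at ωB97M-V/def2-TZVP. Set one of these entries against the level of the geometry itself: in electronic energy in the gas phase, the change from B3LYP-D3(BJ)/def2-SVP to B3LYP/6-31G(d)//B3LYP-D3(BJ)/def2-SVP raises the barrier, counted from the separated molecules, by 9.5 kcal/mol. Then take the next entry: in electronic energy in the gas phase, the change from B3LYP-D3(BJ)/def2-SVP to M06-2X/def2-TZVP//B3LYP-D3(BJ)/def2-SVP raises the barrier, counted from the separated molecules, by 6.0 kcal/mol. Each number is simply what that method yields for the same saddle point.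

Last comes the surrounding medium. Two models of one solvent stand side by side: going from the gas phase to a conductor-like polarizable continuum model of acetonitrile at B3LYP-D3(BJ)/def2-SVP, in electronic energy, lowers the barrier, counted from the separated molecules, by 2.1 kcal/mol, and going from the gas phase to the SMD (solvation model based on density) continuum model of acetonitrile at B3LYP-D3(BJ)/def2-SVP, in electronic energy, lowers the barrier, counted from the separated molecules, by 1.8 kcal/mol. A further case changes the solvent itself: going from the gas phase to the SMD (solvation model based on density) continuum model of toluene at B3LYP-D3(BJ)/def2-SVP, in electronic energy, moves the barrier, counted from the separated molecules, by 0.5 kcal/mol: the two values count as about the same.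

Where does the step lead? The path ends with a reaction energy that comes to -7.9 kcal/mol in electronic energy between the minima at the two ends of the path at B3LYP-D3(BJ)/def2-SVP in the gas phase. The step has a reaction energy that comes to -6.4 kcal/mol in electronic energy between the minima at the two ends of the path at ωB97M-V/def2-TZVP//B3LYP-D3(BJ)/def2-SVP in the gas phase.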